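What does this step join, atom by atom, and what stands on each side of it?

Let us take the drawing as it stands, beginning with the groups that sit at the reacting atoms: `[CH2:3]=[S+:8][O-:4].CCOC(=O)[C:1]#[CH:2]>>CCOC(=O)[C:1]1=[CH:2][CH2:3][S:8][O:4]1`.

As drawn, from left to right, this step is a 1,3-dipolar cycloaddition of a sulfine (a thiocarbonyl oxide) to an alkyne.

The left side has two molecules. In the sulfine, C3 is a methylene end, carrying two hydrogens, and a double bond joins it to S8, which bears the positive formal charge; O4, on S8, bears the negative one. The second molecule is the ethyl ester of an alkyne. The ester group stands on C1, and C2, the other alkyne carbon, is a terminal carbon with one hydrogen. The right side has one molecule, with no formal charge on any atom as drawn and a ring of five atoms: C1, C2, C3, S8 and O4. Two bonds form: C3-C2, between the methylene end and the terminal alkyne carbon, and O4-C1, between the oxygen and the carbon that holds the ester group. C3-S8 drops to a single bond. C2-C1 is drawn triple on the left and double on the right.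

The two reaction energies told here are taken between the separate, relaxed molecules of the two sides, as the product side's energy less the reactant side's; energies, geometries and harmonic frequencies alike come from B3LYP-D3(BJ)/def2-SVP, gas phase; in this class two molecules become one.

This step's reaction energy: -69.2 kcal/mol in electronic energy, -64.5 kcal/mol with zero-point energy; the correction is +4.7 kcal/mol.

The correction is a change in zero-point energy, the energy that every vibration keeps even at absolute zero: one molecule made from two has more vibrations than the two had together.

Taking every class together, over 22,029 computed steps in which two molecules become one, none larger than 28 non-hydrogen atoms, the corrections centre on a median of +4.5 kcal/mol, with four in five between +3.4 kcal/mol and +5.6 kcal/mol; for a similar step of a class not counted here: add 4.5 kcal/mol to its electronic reaction energy; margin 1.1 kcal/mol. That count is mostly of cycloadditions, though, and a whole class of any kind can lie outside its margin.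

Narrowed to this class (679 counted steps) the median correction is +4.3 kcal/mol and four in five fall between +3.8 kcal/mol and +4.8 kcal/mol; this step lies inside that range.

On a further step of the class the estimate of the reaction energy with zero-point energy is its electronic reaction energy plus 4.3 kcal/mol, give or take 0.5 kcal/mol (how far that range reaches from its median); it is the correction's spread that the margin measures: how accurate the reaction energy is at this level is another matter.

Worked on this step, the rule by the count of molecules gives -64.7 kcal/mol; computed: -64.5 kcal/mol; 0.2 kcal/mol apart, inside the count's margin of 1.1 kcal/mol.

With the class's median instead, -69.2 kcal/mol plus 4.3 kcal/mol makes -64.9 kcal/mol, 0.4 kcal/mol away from the computed -64.5 kcal/mol, inside the class's margin of 0.5 kcal/mol; of the two the rule by the count of molecules lands nearer. A basis as small as def2-SVP describes oxidised sulfur poorly. For steps of this kind the more reliable ωB97M-V/def2-TZVP puts the electronic reaction energy about 12 kcal/mol higher than B3LYP-D3(BJ)/def2-SVP does, which would make it about -57 kcal/mol for this step.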